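The question: how does the step `F[B-:3](F)([CH2:6][CH:9]=[CH2:2])[N+:4](CC1CCC1)=[CH2:5]>>F[B:3](F)[N:4](CC1CCC1)[CH2:5][CH2:2][CH:9]=[CH2:6]` run, bond by bond, and how high is its barrier?

Boron B3 carries two fluorines, the allyl group through C6, and N4. N4 carries a cyclobutylmethyl group and is drawn double to the methylene carbon C5, with a formal positive charge on N4 and a formal negative charge on B3. At the far end of the allyl group stands a second methylene carbon, C2, joined to C9 by the drawn double bond. As drawn, from left to right, this step is a transfer of the allyl group from boron to the imine carbon within the adduct of an allylborane with an imine, over a ring of six, giving an aminoborane.

Comparing the two sides of the drawing, C2-C5 forms and C6-B3 breaks. C9-C6 rises to a double bond, while C2-C9 and N4-C5 each drop to a single bond. Both formal charges are gone in the drawn product. At the transition state the reacting atoms form a ring of six atoms, and its shape is a boat.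

How long are the forming and breaking bonds at that point? The saddle point has lengths of 2.15 Å for C2-C5 and 1.93 Å for C6-B3 at the transition state. For comparison, the path has a C6-B3 distance of 1.63 Å at the reactant end of the path and a C2-C5 distance of 1.54 Å at the product end of the path.

How far has each bond come? The charges are IAO charges and the bond orders are of Wiberg's kind, in the IAO basis, at B3LYP-D3(BJ)/def2-SVP. The saddle point carries a C2-C5 bond order of 0.42 at the transition state and a C6-B3 bond order of 0.51. C2-C5 has covered 42% of the way to its product bond order, and C6-B3 has covered 41% of the way to its product bond order. C2-C5 and C6-B3 are about equally far along at the transition state.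

What of the bond between boron and nitrogen, drawn single on both sides, and of the drawn double bond to C5? The calculation has a B3-N4 bond order of 0.90 at the transition state and an N4-C5 bond order of 1.41.

What does the charge on C5 do on the way to the saddle point? In the computed structures we find C5 with a charge of -0.06 e at the reactant end of the path and C5 with a charge of -0.10 e at the transition state.

Where does this point lie between the two ends? On average the two forming and breaking bonds stand at 41% of their change in bond order, and the saddle point is central. In how many stages does the path run? The path runs in one stage.

How high is the step, and where does it end? The level is ωB97M-V/def2-TZVP//B3LYP-D3(BJ)/def2-SVP in the gas phase, the energies are given in free energy (low modes after Grimme, 1 atm) and a barrier is counted from the reactant at its lowest located minimum, unless something else is named. The calculation gives a barrier of 17.3 kcal/mol at ωB97M-V/def2-TZVP//B3LYP-D3(BJ)/def2-SVP in the gas phase, in free energy (low modes after Grimme, 1 atm), above the reactant at its lowest located minimum. Computed from end to end, the step has a reaction energy of -22.9 kcal/mol at ωB97M-V/def2-TZVP//B3LYP-D3(BJ)/def2-SVP in the gas phase, in free energy (low modes after Grimme, 1 atm), between the reactant and the product, each at its lowest located minimum.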